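`O=[C:2]([N:5]=[N+:8]=[N-:7])[c:1]1ccccn1>>[N:7]#[N:8].O=[C:2]=[N:5][c:1]1ccccn1`

`N#Cc1cc[c:1]([C:2](=O)[N:5]=[N+:8]=[N-:7])cc1>>N#Cc1cc[c:1]([N:5]=[C:2]=O)cc1.[N:8]#[N:7]`

As drawn, from left to right, either reaction is a Curtius rearrangement.

The single change between the two structures is the group on C2: the 2-pyridyl member carries a 2-pyridyl ring there, the 4-cyanophenyl member a 4-cyanophenyl ring. Each molecule is an acyl azide. C2 is a carbonyl carbon, bonded to its oxygen, to ring carbon C1 and to N5, and N5 is the inner nitrogen of an azide chain that runs on through N8 to the terminal N7. The bond changes are the same in both reactions: C1-N5 forms, C1-C2 breaks and N5-N8 breaks. C2-N5 rises to a double bond and N7-N8 to a triple bond. The changed group is attached through C1, which is itself a reacting atom: it loses its bond to C2 and gains one to N5. In the 2-pyridyl member the ring nitrogen is bonded directly to C1. In the 4-cyanophenyl member the six ring atoms are all carbon, and the cyano group stands on the ring carbon opposite C1, three ring bonds away. Both reactions give two products: dinitrogen, made of N7 and N8, and an isocyanate in which N5 bridges C1 and C2, with the oxygen still on C2.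

A gap is called only where it is larger than 1.0 kcal/mol; no structure is optimised anew in the solvent model: the geometries are the gas-phase ones; the numbers compared are electronic energies at B3LYP-D3(BJ)/def2-SVP; both members' barriers are counted from the reactant at its lowest located minimum. In the gas phase the barrier is 39.6 kcal/mol for the 2-pyridyl member and 41.0 kcal/mol for the 4-cyanophenyl member: the 2-pyridyl member has the lower barrier, by 1.4 kcal/mol. In a conductor-like polarizable continuum model of toluene, the 2-pyridyl member has a barrier of 38.8 kcal/mol and the 4-cyanophenyl member one of 39.8 kcal/mol: 1.0 kcal/mol apart, and so too close to call. With the change of medium the 2-pyridyl member's barrier moves by -0.8 kcal/mol and the 4-cyanophenyl member's by -1.2 kcal/mol; the gap between the two, counted as the 4-cyanophenyl member's barrier less the 2-pyridyl member's, changes from +1.4 kcal/mol to +1.0 kcal/mol, by 0.4 kcal/mol. Over 238 counted pairs, made of 183 reactions of this class, a single barrier moves by a median of 0.8 kcal/mol, the gap of a pair by a median of 0.1 kcal/mol, signs left aside; eight of ten gaps stay within 0.3 kcal/mol; of the 100 pairs with a called gap in the gas phase the order is the same in the conductor-like model of toluene for 91, the other way round for none and too close to call for 9; this pair is one of those counted. For a further pair of this class, take the gap in the gas phase as the estimate of the gap in the conductor-like model of toluene, usually to within 0.3 kcal/mol; a barrier by itself moves by 0.8 kcal/mol in the median, at least twice as far as a gap (0.1 kcal/mol); none of these numbers says how accurate the continuum model is. The gap of this pair moves by 0.4 kcal/mol, which lies beyond the 0.3 kcal/mol that covers eight cases of ten; and the order that is called in the gas phase cannot be called in the conductor-like model of toluene.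

How often such an estimate holds was counted on some computed cases of the class; for further cases it may hold less often.

B3LYP-D3(BJ)/def2-SVP puts the gas-phase barriers too high: on the same geometries ωB97M-V/def2-TZVP gives 30.9 kcal/mol for the 2-pyridyl member and 31.9 kcal/mol for the 4-cyanophenyl member.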